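The forecaster pictured an attack on seeing `[OH:5][C@H]1C[C@@H](C(=O)c2c1cccc2O)C.O=[C:7]([n+:3]1ccc(cc1)N1CCCC1)C(C)C.O=[C:1](C(C)C)[O-:2]>>CC(C)[C:7](=O)[O:5][C@H]1C[C@H](C)C(=O)c2c1cccc2O.CC([C:1](=O)[OH:2])C.c1c[n:3]ccc1N1CCCC1`: O5 should add to C7 while the isobutyrate should take H5 onto O2 and N3 should leave C7. The step is an acyl transfer from an acyl pyridinium ion to an alcohol, with a carboxylate taking the proton. The forecaster had the structures, the bonds that change, the method and the questions, and no number.

As drawn, O5 carries H5 and stands on a ring carbon of the substrate that is bonded to the benzene ring. C7 is the carbonyl carbon of the isobutyryl pyrrolidinopyridinium and is bonded to the ring nitrogen N3, which bears the formal positive charge. The isobutyrate has its formal negative charge on O2. In the products O5 is bonded to C7, the former H5 sits on O2, and N3 belongs to a neutral pyridine ring that keeps its pyrrolidine substituent.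

In the gas phase the forecaster expected a tight ion pair on the reactant side. The carboxylate should sit against the positively charged ring and the acyl group. That pair should be strongly stabilised, so reorganising it should cost energy. The forecaster reasoned that charge would not be created in the step. The pyrrolidino group should donate strongly into the ring, which should tame the electrophile somewhat; the forecaster mistakenly thought this should also stabilise the ring as a leaving group, though such donation makes the pyridine a poorer one. The isobutyryl branch and the secondary benzylic hydroxyl group should make the approach somewhat harder. The forecaster reasoned from these points to one figure for the barrier.

For the transition state the forecaster pictured the addition stage, with C7 pyramidalising toward a tetrahedral geometry. The forecaster reasoned that an alcohol would be a poor nucleophile until largely deprotonated. The carboxylate should be a strong base in the gas phase, so the proton should be well advanced toward O2 at the top. The forecaster expected H5 to sit close to O2. The O5-C7 bond should be partly formed and clearly longer than a finished single bond. The forecaster argued that the strongly electrophilic acyl carbon would need only moderate approach once the oxygen had become alkoxide-like.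

Both geometries and energies stem from OrbMol v2 (a neural network potential). The potential was trained to match ωB97M-V/def2-TZVPD. A small network taught on like steps at the potential's target DFT level adjusted the electronic energies and left the geometries unchanged. Energies are gas-phase electronic energy, counted from the path's first minimum; at the reactant end the molecules form a single complex. Overall this step carries a -16.5 kcal/mol reaction energy, from the first minimum to the last, with the products still together as one complex. For the climb to the transition state the calculation returns a 14.0 kcal/mol barrier. The blind forecast of 10.0 kcal/mol for the barrier turned out 4.0 kcal/mol too low. One conformer and arrangement of the partners was followed, and a lower one may exist.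

Now the geometry. Bond orders are of Wiberg's kind, computed with GFN2-xTB. The reactants have C7-N3 measuring 1.46 Å at the path's reactant end and O5-H5 measuring 0.99 Å in the path's first minimum. The products have an O5-C7 length of 1.35 Å at the path's product end and H5-O2 measuring 0.98 Å at the path's end.

Take the bonds that break. The optimised transition state has C7-N3 measuring 1.52 Å in the transition state and O5-H5 measuring 1.27 Å in the transition state. Their bond orders appear as C7-N3 with a bond order of 0.84 and O5-H5 with a bond order of 0.33. The carboxylate group contributes C1-O2 with a bond order of 1.29.

Turning to the acyl carbon, the saddle point has O5-C7 with a bond order of 0.31. Its geometry gives an O5-C7 length of 1.98 Å in the transition state. The forecast of 1.75 Å for O5-C7 proved 0.23 Å too short.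

On the proton's receiving side, the calculation shows H5-O2 with a bond order of 0.50. The matching distance is H5-O2 measuring 1.15 Å in the transition structure. The forecast of 1.12 Å for H5-O2 turned out 0.03 Å too short. Electronic energies hold no zero-point energy, while a hydrogen moves in this step. At the end of this path the pyridine has left the carbon; a shallow tetrahedral adduct on the way is not ruled out at the reference level.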